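Picture what the forecaster had on the desk: two drawn molecules, the bonds that change, and the question of how high and how long. What was missing? Every computed energy and every computed distance. You start from the same place, so look at the drawings with me.

Here is the whole step: `CC(C)(C)OC(=O)[CH:9]=[N+:1]=[N-:5].CS[CH:7]=[CH2:4]>>CS[C@@H:7]1[C@@H:9](C(=O)OC(C)(C)C)[N:1]=[N:5][CH2:4]1`. To keep the names straight, partner A is `CC(C)(C)OC(=O)[CH:9]=[N+:1]=[N-:5]`, which bears N1, N5 and C9, and partner B is `[CH2:4]=[CH:7]SC`, which bears C4 and C7. In partner A, C9 carries the ester group and is joined to N1, and N1 is joined to the terminal N5. In partner B, C7 carries the methylthio group and C4 is the methylene end. C9-C7 forms and N5-C4 forms, so a ring closes. The product ring as drawn has five members, with the methylthio group and the ester group on neighbouring carbons.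

How did the forecaster get from there to a barrier? The forecaster reasoned that the ester group would make the diazo compound hungry for electrons, with N5 as its electrophilic end. It thought that the methylthio group should push electron density toward C4. The forecaster judged that the given way of joining the ends would suit this polarity, so it expected a barrier of middling height. It thought that the two substituents sitting on the same new bond would add something to the cost.

And the lengths? The forecaster argued that N5-C4 should be the more advanced of the two new bonds at the saddle point. It expected C9-C7 to be the longer one, since both substituents sit on its ends. The forecaster reasoned that the ring closure should release much energy and that the new bonds would still be long, so it expected an early transition state.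

Now to the optimised saddle point, where the reacting atoms form a ring of five atoms, with the ester carbonyl group in the s-trans arrangement relative to the C9-N1 bond. Start with the carbon-carbon contact: the structure has a C9-C7 distance of 2.25 Å at the transition state. The forecast of 2.40 Å for C9-C7 was 0.15 Å too long, which counts as a hit. What about the nitrogen end? There you find an N5-C4 distance of 2.12 Å. For that contact, the forecast of 2.15 Å for N5-C4 was 0.03 Å too long, which counts as a hit.

Lengths alone do not tell you how much bonding there is, and for that you need a convention: the bond orders are of Wiberg's kind, in the IAO basis and the charges are IAO charges, at B3LYP-D3(BJ)/def2-SVP. On that scale C9-C7 has covered 36% of the way to its product bond order at the transition state, and N5-C4 has covered 40% of the way to its product bond order. As an overall figure, on average the two forming bonds stand at 38% of their change in bond order. On the position of the saddle point along the path, the blind forecast that the transition state would be early holds: the transition state is early.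

That leaves the height, and energies need their own convention: the level is ωB97M-V/def2-TZVP//B3LYP-D3(BJ)/def2-SVP in the gas phase and the energies are given in electronic energy, unless something else is named; a barrier is counted from the separated molecules. How much does the choice of method move the answer? In the calculation, keeping the structures of the saddle point and of the minima on both sides as B3LYP-D3(BJ)/def2-SVP gave them, the barrier in electronic energy above the separated molecules in the gas phase is 13.8 kcal/mol at B3LYP-D3(BJ)/def2-SVP, 17.6 kcal/mol at M06-2X/6-311+G(d,p), 17.7 kcal/mol at ωB97X-D/def2-SVP, 21.1 kcal/mol at ωB97X-D/def2-TZVP and 18.7 kcal/mol at ωB97M-V/def2-TZVP. Concerning the height, the blind forecast of 17.0 kcal/mol for the barrier in electronic energy above the separated molecules at ωB97M-V/def2-TZVP//B3LYP-D3(BJ)/def2-SVP in the gas phase was 1.7 kcal/mol too low, which counts as a hit.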